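Read the reaction as drawn, `C[C@H:9]1[CH:2]=[C:3](c2ccncc2)[CH2:8][S:1]1(=O)=O>>C/[CH:9]=[CH:2]\[C:3](c1ccncc1)=[CH2:8].O=[S:1]=O`, from its substituents. C9 carries a methyl group and one hydrogen, and it is a stereocentre in the drawing. C3 carries a pyridine ring, attached through the ring carbon opposite the pyridine nitrogen. C2, the neighbour of both C9 and C3, carries one hydrogen, and C8 is a methylene carbon with two hydrogens. S1 carries two doubly bonded oxygens and is joined to both C9 and C8.

What are the molecules on each side? On the left, S1, C9, C2, C3 and C8 make up a five-membered ring, a cyclic sulfone whose one ring double bond lies between C2 and C3. On the right stand two molecules: the diene `C=C(/C=C\C)c1ccncc1` and sulfur dioxide, `O=[S:1]=O`, which holds S1 and its two oxygens.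

The step drawn here, read from left to right, is a cheletropic loss of sulfur dioxide from a 3-sulfolene to a diene.

Which bonds break? C9-S1 breaks and C8-S1 breaks. Both of these bonds belong to S1, and S1 leaves the carbon skeleton with its two oxygens.

What becomes of the four carbons left behind? C9-C2 rises to a double bond, C3-C8 rises to a double bond, and C2-C3 drops to a single bond. The four carbons keep their sequence, C9, C2, C3, C8, and the one double bond of the ring has given way to two double bonds at the ends of that chain.

Where do the groups end up? The methyl group stays on C9, now an alkene carbon at one end of the diene, and C9 is no stereocentre in the product. The pyridine ring stays on C3, an inner carbon of the diene. C2, the other inner carbon, keeps its hydrogen, and C8 becomes the methylene end, with its two hydrogens and no other group.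

The two carbons that part from S1 therefore differ as drawn: C9 bears the methyl group, and C8 bears hydrogens alone. The pyridine ring sits on the neighbour of C8, and C2 stands between that ring's carbon C3 and C9.

How far along its path does the saddle point of this step lie, and where does that stand among the steps of its class?

At B3LYP-D3(BJ)/def2-SVP in the gas phase: electronic energies, counted from the minimum at the reactant end of the path; a bond's progress is the share made of its change in Wiberg bond order between the path's two ends. 23.4 kcal/mol up to the saddle point, +2.0 kcal/mol from end to end of the path. At the saddle point C9-S1 measures 2.50 Å (bond order 0.25) and C8-S1 measures 2.20 Å (bond order 0.41). At the saddle point the two breaking bonds have come 57% of their way on the mean; its class, 408 steps computed alike, has a median of 54%, with eight of ten from 50% to 58%: this step lies at the upper edge of that span, within a point of its end. Up to a reaction energy of +1.1 kcal/mol, their median, these steps make up the half with the lower reaction energies, with saddle points at a median of 54%; the other half at 55%: within a point of each other: in this class the two halves do not part; this step is of the half with the higher reaction energies. Three classes computed alike, in the order of their median reaction energies, each with that median and with the median of how far the bonds have come at its saddle points: 166 steps of the kind a 1,3-dipolar cycloaddition of a nitrile ylide to an alkene: -61.9 kcal/mol, 23%; 90 steps of the kind a Wolff rearrangement: -23.2 kcal/mol, 40%; this step's own class, 408 steps: +1.1 kcal/mol, 54%. A next step of this step's class has 4 points to allow for around the class's median: eight of ten or more of its steps keep within that. With the geometries unchanged, a better level, ωB97M-V/def2-TZVP, gives this step a barrier of 37.4 kcal/mol and a reaction energy of +14.2 kcal/mol. At ωB97M-V/def2-TZVP the median reaction energy for this step's class would be about +14 kcal/mol in place of +1.1 kcal/mol. At ωB97M-V/def2-TZVP the median reaction energy for the 1,3-dipolar cycloaddition of a nitrile ylide to an alkene would be about -70 kcal/mol in place of -61.9 kcal/mol. At ωB97M-V/def2-TZVP the median reaction energy for the Wolff rearrangement would be about -33 kcal/mol in place of -23.2 kcal/mol.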